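Look at the drawing and you find a methyl group on one alkene carbon, and a carbonyl oxygen on a ring carbon that stands next to a ring nitrogen: `C[CH:1]=[CH2:2].CN1N[CH2:6][C:9]1=O>>CN1N[CH2:6][CH:1](C)[CH2:2][C:9]1=O`. The bonds that change in this step: two carbon-carbon bonds form, a carbon-carbon bond breaks and a carbon-carbon double bond becomes a single bond; the members of its class, steps that start from two molecules, drawn from a public data set and recomputed here, share this pattern. The class takes in which changing bonds share an atom and leaves out all else in a structure; in size the members go up to 10 non-hydrogen atoms.

What are the two molecules? One is propene: C1 bears the methyl group and one hydrogen, C2 is the methylene end, and C1-C2 is the double bond. The other is a ring that holds two neighbouring nitrogens, the methylene carbon C6 and the carbonyl carbon C9. One nitrogen bears a hydrogen and is bonded to C6; the other bears a methyl group and is bonded to C9. Which bonds change, and between which atoms? In the ring, C6-C9 breaks, and the ring opens there. C1-C6 forms, C2-C9 forms, and C1-C2 drops to a single bond. At the saddle point, C1, C2, C9 and C6 make up a ring of four atoms. And what is new in the product? You now have a ring of six atoms, closed by the two new bonds. C1 bears the methyl group, one hydrogen, C2 and C6, and C2, still a methylene, links C1 to C9.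

Measured from the separated molecules, the two barriers share one level, B3LYP-D3(BJ)/def2-SVP in the gas phase, which also gave geometries and harmonic frequencies; in this class two molecules meet at the saddle point. At absolute zero the vibrations still hold energy, the zero-point energy; its change up to the saddle point corrects the electronic barrier. A correction of +0.3 kcal/mol leads from this step's barrier of 70.8 kcal/mol in electronic energy to 71.1 kcal/mol with zero-point energy. The class is counted over 186 steps: their median correction is +0.9 kcal/mol, and four in five of them fall between +0.1 kcal/mol and +1.5 kcal/mol; the step told here lies inside that range. To estimate a further step of this class, add 0.9 kcal/mol to its electronic barrier and expect to be within 0.8 kcal/mol, as for at least four in five counted steps. Here: 71.7 kcal/mol by the sum, 71.1 kcal/mol by the calculation: 0.6 kcal/mol apart, inside the margin.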